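We begin at the reactant end of the path, with `C[Si:3](C)([CH2:5][C:8]#[N:9])c1cccc(C(F)(F)F)c1` on the board and every bond as drawn. Silicon, Si3, carries two methyl groups, a benzene ring with a trifluoromethyl group on it, and the methylene carbon C5. C5 is joined to C8, the carbon of the cyano group, and N9 is the nitrogen at the end of that group. Between Si3 and N9 stand two carbons, C5 and C8. This left-hand side has one carbon-nitrogen triple bond and no silicon-nitrogen bond. Now the whole change, with labels: `C[Si:3](C)(c1cccc(C(F)(F)F)c1)[CH2:5][C:8]#[N:9]>>C[Si:3](C)(c1cccc(C(F)(F)F)c1)[N:9]=[C:8]=[CH2:5]`. As drawn, from left to right, this step is a 1,3 shift of silicon from carbon to nitrogen in alpha-silyl nitriles.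

Let us read the right-hand side atom by atom. Si3 keeps its two methyl groups and its ring, and its fourth bond now goes to N9. Si3-N9 is the new bond, and Si3-C5 is lost. The trifluoromethyl group stays on the ring, on both sides of the arrow. C5 ends as a terminal methylene carbon, and as drawn C5-C8 rises to a double bond. The triple bond C8-N9 becomes a double bond as drawn, so C8 carries two double bonds on the right-hand side. Si3 changes its partner from C5 to N9. Two matters stay open, and we take them up as the path reaches them.

We fix our terms now. The setting, unless another is named: electronic energy, B3LYP-D3(BJ)/def2-SVP, the gas phase, with a barrier measured from the minimum at the reactant end of the path. By bond order is meant the Wiberg bond order in the IAO basis, by charge the IAO charge. The path runs in one stage.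

We stop on the climb and look at the two bonds to silicon, Si3-N9 and Si3-C5: 25% of the way along the stretch of the path in which the bonds change, the electronic energy at B3LYP-D3(BJ)/def2-SVP in the gas phase lies 45.4 kcal/mol above the minimum at the reactant end of the path; Si3-N9 measures 2.53 Å (bond order 0.07), Si3-C5 measures 2.24 Å (0.49).

Where does the transition state lie? The transition state is reached at 41% of the stretch of the path in which the bonds change. How far have the bond changes come there? Judged by how far the bond changes have come at the transition state, 49% on average (under 40% early, over 60% late), the transition state is central; the per cent of the stretch says where it lies on the way, which is another measure. How high does the saddle point stand? The calculation gives a barrier of 54.9 kcal/mol above the minimum at the reactant end of the path, in electronic energy at B3LYP-D3(BJ)/def2-SVP in the gas phase. Beside it stands a barrier of 52.6 kcal/mol above the minimum at the reactant end of the path, in electronic energy at ωB97M-V/def2-TZVP//B3LYP-D3(BJ)/def2-SVP in the gas phase.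

We go on past the saddle point and look again at Si3, with its bonds to N9 and C5: 98% of the way along the stretch of the path in which the bonds change, the electronic energy at B3LYP-D3(BJ)/def2-SVP in the gas phase lies 15.6 kcal/mol above the minimum at the reactant end of the path; Si3-N9 measures 1.81 Å (bond order 0.72), Si3-C5 measures 3.42 Å (0.03). From the point at 98% of that stretch the energy has 7.8 kcal/mol yet to fall to the minimum at the product end of the path. The step carries a reaction energy of 7.8 kcal/mol between the minima at the two ends of the path, in electronic energy at B3LYP-D3(BJ)/def2-SVP in the gas phase.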